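`C=C/[CH:2]=[CH:9]\[CH:3]=[CH:4]/[CH2:6]F`

H6-C2 has to form and H6-C6 has to break: the hydrogen leaves C6, the carbon that carries the fluorine, and ends on C2, at the far end of the chain C6, C4, C3, C9, C2. That alone does not make `C=C[CH2:2]/[CH:9]=[CH:3]\[CH:4]=[CH:6]\F` out of `C=C/[CH:2]=[CH:9]\[CH:3]=[CH:4]/[CH2:6]F`. The double bonds have to move along the same chain as well: C6-C4 rises to a double bond and C3-C9 rises to a double bond, while C4-C3 drops to a single bond and C9-C2 drops to a single bond.

A barrier for this hydrogen shift is always a barrier at some level, and a sceptic asks at which. The saddle point and the minima on both sides were optimised at B3LYP-D3(BJ)/def2-SVP; the other two levels are single points on those geometries. So three things have to be known. What does the barrier come to at the level of the geometries? What do the other two levels give on the same structures? And how far does each of them stand from the opening number?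

The level is B3LYP-D3(BJ)/def2-SVP in the gas phase and the energies are given in electronic energy, unless something else is named; a barrier is counted from the reactant at its lowest located minimum. The calculation starts from a barrier in electronic energy above the reactant at its lowest located minimum at B3LYP-D3(BJ)/def2-SVP in the gas phase that comes to 37.2 kcal/mol. Now the same structures at a second level: here stands a barrier in electronic energy above the reactant at its lowest located minimum at M06-2X/6-31G(d)//B3LYP-D3(BJ)/def2-SVP in the gas phase that comes to 39.1 kcal/mol. And the third level? It brings a barrier in electronic energy above the reactant at its lowest located minimum at ωB97M-V/def2-TZVP//B3LYP-D3(BJ)/def2-SVP in the gas phase that comes to 38.7 kcal/mol.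

A barrier leaves open how the two ends of the step stand to each other, and that needs its own check. What separates the two open chains? The level of the geometries has a reaction energy in electronic energy between the separate, relaxed molecules of the two sides at B3LYP-D3(BJ)/def2-SVP in the gas phase that comes to 3.5 kcal/mol. Next comes a reaction energy in electronic energy between the separate, relaxed molecules of the two sides at M06-2X/6-31G(d)//B3LYP-D3(BJ)/def2-SVP in the gas phase that comes to 1.9 kcal/mol. The third level brings a reaction energy in electronic energy between the separate, relaxed molecules of the two sides at ωB97M-V/def2-TZVP//B3LYP-D3(BJ)/def2-SVP in the gas phase that comes to 0.7 kcal/mol.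

What remains is the distance of each barrier from the opening number, for this one saddle point, in the same order of levels. Going from B3LYP-D3(BJ)/def2-SVP to M06-2X/6-31G(d)//B3LYP-D3(BJ)/def2-SVP, in electronic energy in the gas phase, raises the barrier, counted from the reactant at its lowest located minimum, by 2.0 kcal/mol. For the third level, going from B3LYP-D3(BJ)/def2-SVP to ωB97M-V/def2-TZVP//B3LYP-D3(BJ)/def2-SVP, in electronic energy in the gas phase, raises the barrier, counted from the reactant at its lowest located minimum, by 1.5 kcal/mol.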